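In `COC(OC)[C:9](=[CH2:8])[O:6][B:3](C)C.[CH2:5]=[O:1]>>COC(OC)[C:9]([CH2:8][CH2:5][O:1][B:3](C)C)=[O:6]`, the bonds to be made are C8-C5 and B3-O1, and the bond to be broken is O6-B3. The step drawn here, read from left to right, is an aldol addition of a boron enolate to an aldehyde over a ring of six in which boron passes from the enolate's oxygen to the aldehyde's. The left side holds two molecules. The boron enolate `[CH2:8]=[C:9]([O:6][B:3](C)C)C(OC)OC` has a double bond between C9 and C8, and C8 is a methylene end with two hydrogens. O6 links C9 to B3, and B3 carries two methyl groups. The other substituent on C9 is a dimethoxymethyl group, a single carbon bearing one hydrogen and two methoxy groups. The partner is formaldehyde, `[CH2:5]=[O:1]`, the smallest aldehyde: C5 has two hydrogens and a double bond to O1, and no carbon substituent. The right side holds one molecule, `COC(OC)[C:9](=[O:6])[CH2:8][CH2:5][O:1][B:3](C)C`, and every atom of the two reactants is found in it. C9-O6 rises to a double bond, and C8-C9 drops to a single bond. C9 is now a ketone carbon, with O6 as the ketone oxygen. O1-C5 also drops to a single bond. The ketone carbon bears a chain of two methylene carbons, C8 and then C5, and this chain ends at O1. The dimethylboron unit stands on O1 at the end of that chain. Neither side carries a formal charge.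
Each reaction energy is the difference between the separate, relaxed molecules of the two sides: what the product side has, less what the reactant side has; the geometries, the harmonic frequencies and the energies all come from one level, B3LYP-D3(BJ)/def2-SVP in the gas phase; in this class two molecules become one. The correction of this step is +4.3 kcal/mol: its reaction energy is -35.3 kcal/mol in electronic energy and -31.0 kcal/mol with zero-point energy. Every vibration keeps some energy even at absolute zero, its zero-point energy, and the correction is the change of that energy; two molecules end as one, so free motion has turned into further vibrations, and the product side holds more zero-point energy. Whatever the class, over 30,156 computed steps in which two molecules become one, the largest with 28 non-hydrogen atoms, the middle one of the corrections is +4.5 kcal/mol; four in five stay between +3.4 kcal/mol and +5.6 kcal/mol; without a class to go by, the rule by the count of molecules gives the estimate: the electronic reaction energy plus 4.5 kcal/mol, with a margin of 1.1 kcal/mol. That margin comes from the classes counted, most of them cycloadditions, and holds less often outside them. Taken by itself, this class has 70 counted steps with a median correction of +4.2 kcal/mol, and +3.3 kcal/mol to +4.8 kcal/mol holds four in five; the step told here stands inside that range. The class's rule gives a further step's reaction energy with zero-point energy as its electronic reaction energy plus 4.2 kcal/mol, and its margin is 0.9 kcal/mol, that range's farthest reach from its median, which covers at least four in five of the counted steps; such a margin covers the correction alone and says nothing of how accurate either reaction energy is. On this step the rule by the count of molecules gives -30.8 kcal/mol against -31.0 kcal/mol computed: 0.2 kcal/mol apart, inside the count's margin of 1.1 kcal/mol. With the class's median instead, -35.3 kcal/mol plus 4.2 kcal/mol makes -31.1 kcal/mol, 0.1 kcal/mol away from the computed -31.0 kcal/mol, inside the class's margin of 0.9 kcal/mol; here the class's rule comes nearer.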